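`CC(C)C[C:7]1=[CH:4][CH2:1][C:9](=O)[O:8][C@H:5]1C`

An isobutyl group and a methyl group sit on C7 and C5, two neighbouring ring carbons, in the step `CC(C)C[C:7]1=[CH:4][CH2:1][C:9](=O)[O:8][C@H:5]1C>>CC(C)C/[C:7]([CH:4]=[CH2:1])=[CH:5]\C.O=[C:9]=[O:8]`. C5 also bears one hydrogen. The step drawn here, read from left to right, is a retro-hetero-Diels-Alder loss of carbon dioxide from a 3,6-dihydro-2-pyranone to a diene.

What does the reactant hold? Its ring has six atoms, running C7, C4, C1, C9, O8, C5 and back to C7. C7 and C4 share the one carbon-carbon double bond of the ring, and C4 bears a single hydrogen. C1 is a methylene group between C4 and C9. C9 is the carbonyl carbon of the ester group: it bears an exocyclic oxygen and is single-bonded to the ring oxygen O8. O8 is joined to C5, a stereocentre.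

Which bonds are lost? C1-C9 breaks and C5-O8 breaks. These are the two ring bonds that hold the ester unit of C9, O8 and the exocyclic oxygen in place, and no two atoms that stand apart in the reactant are joined in the step.

Which bonds change their order? C1-C4 rises to a double bond, and so does C7-C5. O8-C9 rises to a double bond as well. C4-C7 drops to a single bond.

What is new in the products? The hydrocarbon `[CH2:1]=[CH:4]/[C:7](=[CH:5]/C)CC(C)C` is an open chain with no ring: C1 is a methylene end, and C5 is an alkene carbon bearing its methyl group and one hydrogen. The other product is `O=[C:9]=[O:8]`, in which C9 is doubly bonded to both oxygens.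

Gas phase, electronic energies, barriers from the reactant at its lowest located minimum; the geometries come from B3LYP-D3(BJ)/def2-SVP. Between B3LYP-D3(BJ)/def2-SVP and ωB97M-V/def2-TZVP this step's barrier moves by +6.4 kcal/mol: from 35.8 kcal/mol to 42.2 kcal/mol. The class's own record, 476 steps computed alike: a median move of +5.8 kcal/mol, eight of ten from +4.9 kcal/mol to +7.3 kcal/mol: this step lies inside that span. For a next step of this class computed alike: add the class's median to the barrier at B3LYP-D3(BJ)/def2-SVP and allow for 1.5 kcal/mol: so near the sum came to the barrier at ωB97M-V/def2-TZVP in eight of ten or more of these steps. Tried on this step: 41.6 kcal/mol expected, 42.2 kcal/mol found at ωB97M-V/def2-TZVP: off by 0.6 kcal/mol, inside the allowance.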